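`COc1ccc([C:8]#[CH:7])cc1.C[S:6][OH:9]`

Start with the groups at the reacting atoms. In the alkyne on the left, C8 bears a benzene ring with a methoxy group para to the triple bond, and C7 is the terminal carbon, with one hydrogen of its own. In the sulfenic acid, the second molecule on the left, S6 bears a methyl group and O9 bears H9. The reaction as drawn is `COc1ccc([C:8]#[CH:7])cc1.C[S:6][OH:9]>>COc1ccc([C:8](=[CH2:7])[S@@:6](C)=[O:9])cc1`. As drawn, from left to right, this step is a syn addition of a sulfenic acid to an alkyne over five centres, giving the vinyl sulfoxide. The five named atoms that take part are C7, C8, S6, O9 and H9. The right side holds a single molecule, the vinyl sulfoxide. Two bonds are new on the product side: C7-H9 forms at the terminal carbon, and C8-S6 forms at the carbon that bears the ring. One bond is gone: O9-H9 breaks, and the acid's hydrogen stands on carbon in the product. C7-C8 is drawn as a triple bond on the left and as a double bond on the right. C7 carries two hydrogens in the product, as a methylene end. O9 is drawn on the right with a double bond to S6, as the oxygen of the sulfoxide group. S6 is drawn there as a stereocentre, with one configuration given. In this class two molecules become one; energies, geometries and harmonic frequencies alike come from B3LYP-D3(BJ)/def2-SVP, gas phase; both reaction energies are differences between the separate, relaxed molecules of the two sides, product side less reactant side. The correction of this step is +2.7 kcal/mol: its reaction energy is -26.8 kcal/mol in electronic energy and -24.1 kcal/mol with zero-point energy. The correction is a change in zero-point energy, the energy that every vibration keeps even at absolute zero: two molecules end as one, so free motion has turned into further vibrations, and the product side holds more zero-point energy. Across all classes, over 22,029 computed steps in which two molecules become one (none larger than 28 non-hydrogen atoms), the corrections centre on a median of +4.5 kcal/mol, with four in five between +3.4 kcal/mol and +5.6 kcal/mol; for a similar step of a class not counted here: add 4.5 kcal/mol to its electronic reaction energy; margin 1.1 kcal/mol. That count is mostly of cycloadditions, though, and a whole class of any kind can lie outside its margin. For the 289 steps counted in this class alone the correction has a median of +2.9 kcal/mol and spans +2.7 kcal/mol to +3.1 kcal/mol in four cases of five; this step's own correction lies at the lower end of that range. The finer rule puts the reaction energy with zero-point energy of a further step of the class at its electronic reaction energy plus 2.9 kcal/mol, margin 0.2 kcal/mol, that range's farthest reach from its median; a margin here is on the correction alone, not on the reaction energy's own accuracy. On this step the coarser rule gives -22.3 kcal/mol against -24.1 kcal/mol computed: 1.8 kcal/mol apart, outside the coarser rule's margin of 1.1 kcal/mol. The class's rule yields -26.8 kcal/mol plus 2.9 kcal/mol, that is -23.9 kcal/mol, and leaves 0.2 kcal/mol to the computed -24.1 kcal/mol: inside the class's margin of 0.2 kcal/mol; of the two the class's rule lands nearer.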